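`c1ccc([C:2]([CH:7]=[C:4]=[O:6])=[O:5])cc1.C[C:1](CC(F)(F)F)=[O:8]>>C[C@@:1]1(CC(F)(F)F)[O:5][C:2](c2ccccc2)=[CH:7][C:4](=[O:6])[O:8]1`

`c1ccc([C:2]([CH:7]=[C:4]=[O:6])=[O:5])cc1.C[C:1](CC(F)F)=[O:8]>>C[C@:1]1(CC(F)F)[O:5][C:2](c2ccccc2)=[CH:7][C:4](=[O:6])[O:8]1`

One class holds both reactions shown: taken from left to right as drawn, either one is a [4+2] cycloaddition of an alpha-oxoketene with a carbonyl compound to a 1,3-dioxin-4-one.

Common to the trifluoromethyl member and the difluoromethyl member are the ketene partner and the kind of ring on the right-hand side. On the left-hand side of each stand two molecules. One is the alpha-oxoketene `[O:6]=[C:4]=[CH:7][C:2](=[O:5])c1ccccc1`, in which C2 carries a phenyl group and a double bond to O5, and C7 links C2 to the ketene carbon C4, which bears O6. The other is a carbonyl compound, `C[C:1](=[O:8])CC(F)(F)F` in the trifluoromethyl member and `C[C:1](=[O:8])CC(F)F` in the difluoromethyl member; its carbonyl carbon C1 carries a methyl group and a double bond to O8.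

On the right-hand side of each stands one molecule, `C[C@:1]1(CC(F)(F)F)[O:8][C:4](=[O:6])[CH:7]=[C:2](c2ccccc2)[O:5]1` in the trifluoromethyl member and `C[C@@:1]1(CC(F)F)[O:8][C:4](=[O:6])[CH:7]=[C:2](c2ccccc2)[O:5]1` in the difluoromethyl member. It holds a six-membered ring. The ring runs through C1, O5, C2, C7, C4 and O8. In both members, O5-C1 forms and C4-O8 forms. O5-C2 drops to a single bond, C7-C4 drops to a single bond, C1-O8 drops to a single bond, and C2-C7 rises to a double bond. No pair of atoms bonded on the left-hand side is parted on the right-hand side.

The one group that is changed is the trifluoromethyl group of the trifluoromethyl member, which is a difluoromethyl group in the difluoromethyl member. On each side of both reactions it stands one carbon removed from the reacting centre, bound to the methylene carbon that separates it from C1.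

In the solvent model no structure is relaxed again: reactants and products stand as optimised in the gas phase; lower means further towards the negative; at 1.0 kcal/mol or less apart, two reaction energies are too close to call; only the medium changes; the reaction energies stay electronic and at B3LYP-D3(BJ)/def2-SVP; right-hand side less left-hand side, taken between the separate, relaxed molecules of the two sides: that is either member's reaction energy.

The trifluoromethyl member has a reaction energy of -32.2 kcal/mol in the gas phase, the difluoromethyl member one of -31.7 kcal/mol; the two differ by 0.5 kcal/mol: too close to call.

The reaction energies in a conductor-like polarizable continuum model of acetonitrile are -29.8 kcal/mol (the trifluoromethyl member) and -28.5 kcal/mol (the difluoromethyl member): the trifluoromethyl member is lower in reaction energy by 1.3 kcal/mol.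

The difference, the difluoromethyl member's reaction energy less the trifluoromethyl member's, is what a formal exchange would cost or give: the difluoromethyl member's reaction forwards together with the trifluoromethyl member's backwards.

On going from the gas phase to the conductor-like model of acetonitrile the reaction energy of the trifluoromethyl member shifts by +2.4 kcal/mol, the one of the difluoromethyl member by +3.2 kcal/mol; that takes the difference from +0.5 kcal/mol to +1.3 kcal/mol: a change of 0.8 kcal/mol.

The count for this class covers 824 pairs built from 468 reactions: by size, reaction energies shift by 1.7 kcal/mol in the median and differences change by 0.5 kcal/mol; eight in ten differences change by no more than 1.1 kcal/mol; of 551 pairs with a lower member in the gas phase, that member is still the lower in the conductor-like model of acetonitrile in 502, the other one in 1, and the call is too close in 48; this pair is one of the pairs counted for the class.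

Looking ahead to the next pair of this class, take the difference in the conductor-like model of acetonitrile to be its value in the gas phase: within 1.1 kcal/mol of that value eight times out of ten; the lower member stays the lower in 502 of 551 pairs that can be ranked; one reaction energy alone shifts by 1.7 kcal/mol in the median, at least double the 0.5 kcal/mol of a difference; the 1.1 kcal/mol reflects how the differences scatter, not how accurate the continuum model is.

Held against that rule, this pair's difference changes by 0.8 kcal/mol, within the rule's 1.1 kcal/mol; in the gas phase no lower member can be named, while in the conductor-like model of acetonitrile the trifluoromethyl member lies lower.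

How often such an estimate holds was counted on some computed cases of the class; for further cases it may hold less often.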